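How high is the barrier of this step, and what does its transition state look like?

Begin with what a forecaster had in hand. It saw the structures of this reaction, `O=C(O)c1cn[n:8][c:2]c1N(C[CH:5]=[CH2:3])C(=O)c1ccc(SC(F)(F)F)cc1>>O=C(O)c1cn[n:8][c:2]2c1N(C(=O)c1ccc(SC(F)(F)F)cc1)C[CH:5][CH2:3]2`, along with the bonds that change, the level and the medium, and it saw no number of the calculation. In the reactant the radical centre is C2, a ring carbon bonded to N8, and C3 is the terminal carbon of the allyl group on the amide nitrogen. In the product C3-C2 has formed, and the radical centre is C5. The reaction is a six-membered ring closure by an aryl radical on an allyl group.

The forecaster reasoned that an aryl-type radical on this ring should be very reactive. It expected much energy to be released, with a weak pi bond replaced by a strong sigma bond. The forecaster judged that the electronic barrier for such an addition should be small. It expected the short tether to add some cost, since the far end of the chain would have to reach the radical orbital. The forecaster also thought that twisting about the aryl-nitrogen bond would cost something. Freezing the rotations of the allyl chain should cost a little free energy as well. The forecaster concluded that these costs would lift the barrier above that electronic value. It reasoned that an early transition state would leave the forming C3-C2 bond long.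

Now to the calculation. Behind both energies and geometries stands OrbMol v2, a neural network potential. The zero is the starting minimum, with gas-phase free energy (low modes treated after Grimme, 1 atm and 298 K).

The step faces a 9.7 kcal/mol barrier. The blind guess of 9.0 kcal/mol for the barrier lay 0.7 kcal/mol too low. Next comes a reaction energy of -32.3 kcal/mol, between the two end minima. The path was followed from one starting conformer.

Then the geometry, one bond at a time. The ring bond at the radical centre appears as N8-C2 at 1.25 Å at the reactant end of the path, then N8-C2 at 1.28 Å in the transition structure, and N8-C2 at 1.32 Å in the path's last minimum. The alkene bond of the allyl group appears as C3-C5 at 1.32 Å at the path's reactant end, then C3-C5 at 1.35 Å in the transition structure, and C3-C5 at 1.49 Å at the product end of the path. For the new bond the product has a C3-C2 separation of 1.50 Å at the path's product end, and the saddle point has a C3-C2 distance of 2.25 Å in the transition structure. The forecast of 2.31 Å for C3-C2 came out 0.06 Å too long. The potential was trained to match ωB97M-V/def2-TZVPD.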